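`C[n:9]1[n:5][n:4][c:8](C2CC2)[n:3]1`

The bonds to find are C8-N4 and N9-N5, in this reaction: `C[n:9]1[n:5][n:4][c:8](C2CC2)[n:3]1>>C[N-:9][N+:3]#[C:8]C1CC1.[N:5]#[N:4]`. C8-N4 breaks, N9-N5 breaks, and no bond is drawn as forming. The step drawn here, read from left to right, is a loss of dinitrogen from a 2,5-disubstituted tetrazole to a nitrile imine.

Start with the left side, `C[n:9]1[n:5][n:4][c:8](C2CC2)[n:3]1`. It is a single five-membered ring of four nitrogens and one carbon, running N9, N5, N4, C8, N3 and back to N9. A methyl group sits on N9. A cyclopropyl group sits on C8, joined through one of its own ring carbons. These are the ring's two substituents, and the atoms that carry them are both neighbours of N3. N3, N4 and N5 carry no group at all.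

Now take the two breaking bonds in turn. C8-N4 runs from the carbon with the cyclopropyl group to the bare N4. N9-N5 runs from the nitrogen with the methyl group to the bare N5. N5 and N4 are bonded to each other in the ring, so cutting those two bonds frees that pair as one small molecule, `[N:5]#[N:4]`, with N5-N4 drawn as a triple bond. Two of the five ring bonds break and the other three stay.

What remains of the ring is an open chain, `C[N-:9][N+:3]#[C:8]C1CC1`. N3 stands in the middle of it, with N9 on one side and C8 on the other. N9 stays joined to N3, and N3 stays joined to C8. C8-N3 is drawn as a triple bond here. The methyl group is still on N9 and the cyclopropyl group is still on C8, and the three-membered ring of that group is drawn the same on both sides. N9 carries a formal negative charge and N3 a formal positive charge, and these cancel, so the chain is neutral overall, as are the starting ring and dinitrogen. One molecule goes in and two come out.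

Energies are electronic, at B3LYP-D3(BJ)/def2-SVP in the gas phase, counted from the minimum at the reactant end of the path; how far a bond has come means the share made of its change in Wiberg bond order between the path's two ends. 44.2 kcal/mol is the barrier, +24.9 kcal/mol the reaction energy. The saddle point in numbers: C8-N4 1.82 Å (bond order 0.51) and N9-N5 2.12 Å (bond order 0.36). The 328 steps of its class, computed alike, have a median of 68% for how far the two breaking bonds have come at the saddle point, and eight of ten lie between 67% and 71%; here it is 68% on the mean: this step lies at that median. These steps split at their median reaction energy, +20.2 kcal/mol: the less uphill half has its saddle points at a median of 68%, the other half at 68%: within a point of each other: in this class the two halves do not part; this step is of the more uphill half. Three classes computed alike, in the order of their median reaction energies, each with that median and with the median of how far the bonds have come at its saddle points: an addition of a singlet carbene to an alkene (cyclopropanation), 40 steps: -47.4 kcal/mol, 34%; a 1,3-dipolar cycloaddition of a nitrone to a nitrile, 68 steps: -16.6 kcal/mol, 40%; this step's class, 328 steps: +20.2 kcal/mol, 68%. Eight of ten or more of the steps of this step's class keep within 3 points of its median; allow for as much on a next step of the class.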